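How high is the barrier when the imidazole of this molecule turns past its pyridine? Here is the compound, drawn the same at both ends of the motion: `CCCC[S@@+]([O-])c1sc2nc(-c3nccs3)[cH:4][c:8](-[c:5]3[cH:2]nc(Cl)[n:9]3[CH3:7])[c:3]2c1[NH2:6]`. The core is a pyridine fused to a thiophene. The thiophene carries a butyl sulfoxide and an amino group; that amino group holds H6 and sits on the carbon next to C3. The pyridine carries a thiazole on the carbon next to C4, and its C8 is bonded to C5 of the imidazole, which has a chlorine on the carbon between its ring nitrogens. OrbMol v2 (a neural network potential) produced both energies and geometries. The butyl chain, the sulfoxide and the thiazole ride along while the imidazole swings about the C5-C8 bond. The motion is a turn around the bond that joins two aromatic rings, through the flat form. Next to the axis, C3 belongs to a fused ring, C4 bears a hydrogen, N9 bears a methyl group and C2 bears a hydrogen. In the flat form N9 lines up with C4, and C2 with C3. On the drawing, H7 belongs to the methyl group, H4 to C4 and H2 to C2.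

The drawing leaves several things open. How far apart do the ring planes stand, and do they come fully into line at the transition state? How tight do the hydrogen contacts get? Does the axis bond stretch, or does the imidazole lean away from its partner? Does either end form lie lower? The potential was fitted to ωB97M-V/def2-TZVPD.

Now the three points, starting with the ring planes. The angle between the two ring planes moves from about 55° through 13° in the transition structure to about 65°. At the saddle point the torsion N9-C5-C8-C3 comes to 162°. Then the contacts. Where N9 passes C4, the nearest approach is H7···H4 at 2.02 Å. At the saddle point, where C2 meets C3, H2···H6 is down to 1.93 Å. Last, the axis and the lean. C5-C8 is 1.47 Å at all three points. At the transition state the angle C2-C5-C8 comes to 132°; it is 131° at the start and 131° at the end.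

The energies come next. The scale is gas-phase electronic energy, from the starting form. The passage has to clear a 12.5 kcal/mol barrier. The path was followed from one starting conformer. The end minus the start is 0.0 kcal/mol, too little to call one the lower. The passage with N9 facing C3 was not computed.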